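`Fc1cccc([NH2+:3][BH3-:5])c1.C[C:9](C(F)(F)F)=[O:4]`

The question: along this step, what happens to the bonds, where does the transition state lie, and how high is the barrier?

Two bonds have to be made, H3-O4 and H5-C9, and two have to be broken, H3-N3 and B5-H5, in the reaction `Fc1cccc([NH2+:3][BH3-:5])c1.C[C:9](C(F)(F)F)=[O:4]>>Fc1cccc([NH:3][BH2:5])c1.C[C@H:9](C(F)(F)F)[OH:4]`. As drawn, from left to right, this step is a transfer of two hydrogens from an amine borane to a carbonyl group.

On the left stand `[BH3-:5][NH2+:3]c1cccc(F)c1` and `C[C:9](=[O:4])C(F)(F)F`. In the first of these, N3 is bonded to B5, to the six-membered ring and to two hydrogens, one of them H3. B5 carries three hydrogens, one of them H5. N3 bears a formal positive charge and B5 a formal negative charge, and the ring carries a fluorine atom meta to N3. In the second molecule, C9 is double-bonded to O4 and also carries a methyl group and a trifluoromethyl group.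

On the right stand `[BH2:5][NH:3]c1cccc(F)c1` and `C[C@@H:9]([OH:4])C(F)(F)F`. In the first of these, N3 has one hydrogen, B5 has two, and both formal charges are gone. In the second, the former H5 is bonded to C9 and the former H3 to O4. C9-O4 drops to a single bond. So H3 passes from N3 to O4, and H5 passes from B5 to C9. Each of the two hydrogens has one bond to lose and one to gain.

Three things are open. Where on the path does the transition state lie? Do the bonds change together or one after the other? How high is the barrier, and how much energy separates the two ends of the path?

Two conventions come next. Unless something else is named, an energy here is an electronic energy at B3LYP-D3(BJ)/def2-SVP in the gas phase, and a barrier is counted from the complex of the two partners. Bond orders are Wiberg bond orders in the IAO basis and charges are IAO charges.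

Start with the four bonds around H3 and H5, each hydrogen with the atom that holds it and the atom that is to receive it. At 1% of the stretch of the path in which the bonds change the electronic energy at B3LYP-D3(BJ)/def2-SVP in the gas phase is 3.4 kcal/mol above the complex of the two partners, with H3-O4 at 1.76 Å (bond order 0.08), H5-C9 at 2.10 Å (0.06), H3-N3 at 1.03 Å (0.81), B5-H5 at 1.23 Å (0.90).

The saddle point is the next place to look, with the eye on the same four bonds. The transition state comes at 34% of the stretch of the path in which the bonds change. Judged by how far the bond changes have come, the transition state is early. In the computed geometry of the saddle point, at 34% of the stretch of the path in which the bonds change the electronic energy at B3LYP-D3(BJ)/def2-SVP in the gas phase is 6.6 kcal/mol above the complex of the two partners, with H3-O4 at 1.45 Å (bond order 0.23), H5-C9 at 1.43 Å (0.37), H3-N3 at 1.11 Å (0.66), B5-H5 at 1.35 Å (0.55). In the calculation, the climb to that saddle point comes out as a barrier in electronic energy above the complex of the two partners at B3LYP-D3(BJ)/def2-SVP in the gas phase that comes to 6.6 kcal/mol, and beside it stands a barrier in electronic energy above the complex of the two partners at ωB97M-V/def2-TZVP//B3LYP-D3(BJ)/def2-SVP in the gas phase that comes to 11.0 kcal/mol.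

Which bonds have come further at this saddle point? At the transition state, B5-H5 is further along than H3-N3. In the same geometry, H5-C9 is further along than H3-N3 at the transition state, and B5-H5 is further along than H3-O4 at the transition state.

Now the order of the changes over the whole stretch, taking each hydrogen in turn. On H3, along the path H3-O4 and H3-N3 change together. For these two bonds, H3-N3 reaches half of its change at 42% of the stretch of the path in which the bonds change, and H3-O4 reaches half of its change at 41% of that stretch. On H5, B5-H5 reaches half of its change at 36% of that stretch, and H5-C9 reaches half of its change at 37% of that stretch. The path runs in one stage.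

The same four bonds deserve one more look at the last point of the stretch, where H3 and H5 are measured against the same neighbours. At 100% of the stretch of the path in which the bonds change the electronic energy at B3LYP-D3(BJ)/def2-SVP in the gas phase is 17.2 kcal/mol below the complex of the two partners, with H3-O4 at 0.97 Å (bond order 0.81), H5-C9 at 1.11 Å (0.88), H3-N3 at 1.99 Å (0.06), B5-H5 at 1.99 Å (0.05). At 100% of that stretch the path is not yet at its end: the energy there lies 8.7 kcal/mol above the minimum at the product end of the path. For the whole step, the calculation finds a reaction energy in electronic energy between the minima at the two ends of the path at B3LYP-D3(BJ)/def2-SVP in the gas phase that comes to -25.9 kcal/mol.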